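Notes for later, one step only: `CC[N+:7]([B-:3](F)(F)[CH2:1][CH:2]=[CH2:6])=[C:5](C)C>>CC[N:7]([B:3](F)F)[C:5](C)(C)[CH2:6][CH:2]=[CH2:1]`. Start with what sits where. C1 is a methylene end on boron, and B3 also carries two fluorines and is joined to N7. B3 has a formal negative charge, N7 a formal positive one. N7 bears an ethyl group and is double-bonded to C5, which holds two methyl groups. C2 links C1 to C6, and C2 and C6 share the drawn double bond, with C6 at the end of the chain.

As drawn, from left to right, this step is a transfer of the allyl group from boron to the imine carbon within the adduct of an allylborane with an imine, over a ring of six, giving an aminoborane.

Reading the drawing: C6-C5 forms and C1-B3 breaks. In the same step C2-C1 rises to a double bond, C6-C2 drops to a single bond, and N7-C5 drops to a single bond. B3-N7 is drawn single on both sides, and the formal charges are gone in the product. The new bond closes the ring C5, N7, B3, C1, C2, C6.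

Open questions: how long are the two reacting bonds at the saddle point, how far has each come, and what does the climb cost? The calculation has a chair here: the six atoms lie roughly as in the chair form of cyclohexane, not as in its boat form. The optimised structure has C6-C5 at 2.06 Å and C1-B3 at 1.88 Å at the transition state. For scale, the ends of the path offer C1-B3 measuring 1.63 Å at the reactant end of the path and C6-C5 measuring 1.56 Å at the product end of the path.

How far in bond terms? By bond order is meant the Wiberg bond order in the IAO basis, by charge the IAO charge, at B3LYP-D3(BJ)/def2-SVP. C6-C5 stands at 49% of its change in bond order at the transition state, and C1-B3 stands at 40% of its change in bond order. On average the two forming and breaking bonds stand at 44% of their change in bond order, with a synchronicity of 0.90 at the transition state. Where does this structure lie between the ends? The saddle point is central, and the path has a single stage.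

And the other ring bonds at this point? The allyl part has a bond order of 1.37 for C2-C1 at the transition state beside a bond order of 1.42 for C6-C2. Around nitrogen there is a bond order of 1.30 for N7-C5 beside a bond order of 0.91 for B3-N7.

What happens to the charge on two of the carbons that gain or lose a partner? At the imine carbon, set C5 with a charge of 0.25 e at the reactant end of the path beside C5 with a charge of 0.19 e at the transition state. At the allyl end on boron, set C1 with a charge of -0.41 e at the reactant end of the path beside C1 with a charge of -0.36 e at the transition state.

Now the energy. Here the level is ωB97M-V/def2-TZVP//B3LYP-D3(BJ)/def2-SVP in the gas phase, energies are told in enthalpy and a barrier is measured from the minimum at the reactant end of the path, save where something else is named. For the climb, the calculation gives a barrier that comes to 16.2 kcal/mol above the minimum at the reactant end of the path, in enthalpy at ωB97M-V/def2-TZVP//B3LYP-D3(BJ)/def2-SVP in the gas phase. Where does the step end? Next comes a reaction energy that comes to -12.5 kcal/mol between the minima at the two ends of the path, in enthalpy at ωB97M-V/def2-TZVP//B3LYP-D3(BJ)/def2-SVP in the gas phase.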